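Let us take the bonds on this drawing: `c1cccc2c1nc(cc2)COc1cc(OC[CH:1]=[CH2:9])[c:7]c(CO)c1>>c1c2c(ccc1)nc(COc1cc3[c:7]([CH2:9][CH:1]CO3)c(CO)c1)cc2`. One bond forms, C9-C7, and C9-C1 turns into a single bond; we see no bond drawn as breaking. As drawn, the step is a closure of a six-membered ring by an aryl radical onto an allyl group.

Now we look at what stands around those atoms. C7 is a ring carbon that carries the unpaired electron in the reactant, and it has no hydrogen. One ring neighbour of C7 bears the hydroxymethyl group; the other bears the ether oxygen of the allyl group. That oxygen is joined to a methylene carbon, which is joined to C1, and C9 is the terminal methylene of the allyl group. Across the benzene ring from C7 stands the quinolinylmethoxy group. In the product C9 is a methylene carbon between C7 and C1, and the unpaired electron stands on C1.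

We put two questions on the board. How close are C9 and C7 at the transition state? And how much has the C9-C1 bond stretched there?

The optimised transition state has C9-C7 at 2.34 Å at the transition state, and we write beside it a C9-C7 distance of 1.51 Å at the product end. For the other bond we line up a C9-C1 distance of 1.32 Å in the path's first minimum, a C9-C1 distance of 1.34 Å in the transition state and a C9-C1 distance of 1.48 Å in the path's last minimum.

Next we ask how high the climb to that structure is, and where the step finishes in energy. The neural network potential OrbMol v2 produced coordinates and energies. As for those energies, the zero is the path's first minimum, with gas-phase electronic energy. The calculation finds a barrier that comes to 5.1 kcal/mol. For the step as a whole we then write down a -40.2 kcal/mol reaction energy from start to end of the path. The path started from one initial conformer. The potential was fitted to ωB97M-V in def2-TZVPD.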